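`N#C[C:10]1=[C:2](C#N)[C@H:11]2[CH2:8][CH2:7][C@@H:5]1[CH:1]=[C:6]2c1ccccn1`

Which bonds are made and broken among C11, C8, C5 and C7 is read from the labelled reaction: `N#C[C:10]1=[C:2](C#N)[C@H:11]2[CH2:8][CH2:7][C@@H:5]1[CH:1]=[C:6]2c1ccccn1>>N#C[c:10]1[c:2](C#N)[cH:11][c:6](-c2ccccn2)[cH:1][cH:5]1.[CH2:8]=[CH2:7]`. As drawn, from left to right, this step is a retro-Diels-Alder loss of an alkene from a bicyclooctadiene to an arene.

The reactant `N#C[C:2]1=[C:10](C#N)[C@H:5]2[CH:1]=[C:6](c3ccccn3)[C@@H:11]1[CH2:8][CH2:7]2` has a skeleton of eight carbons. Two bridgehead carbons, C11 and C5, each bear one hydrogen, and three bridges of two carbons link them, so that any two bridges and the bridgeheads make a six-membered ring. In one bridge, C2 is bonded to C11 and C10 to C5; C2-C10 is a double bond, and each of its carbons bears a cyano group. In the second bridge, C6 is bonded to C11 and C1 to C5; C1-C6 is also a double bond. C6 bears a pyridyl ring, joined through the carbon next to the ring nitrogen, and C1 bears one hydrogen. The third bridge holds two methylene groups, C8 on C11 and C7 on C5, joined by the single bond C7-C8.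

The bonds C11-C8 and C5-C7 break, and no new sigma bond forms between separate atoms. C7-C8 rises to a double bond, and the two methylene carbons leave as ethene, `C=C`. C11-C2, C11-C6, C10-C5 and C5-C1, drawn single in the reactant, gain double-bond character. C2-C10 and C1-C6, drawn double in the reactant, become ring bonds of the arene. Neither cyano group and no atom of the pyridyl ring has a bond among those that change.

What is new in `N#C[c:10]1[cH:5][cH:1][c:6](-c2ccccn2)[cH:11][c:2]1C#N` is the benzene ring of C10, C2, C11, C6, C1 and C5, with cyano groups on the neighbouring C2 and C10, the pyridyl ring on C6, para to C10, and one hydrogen each on C11, C1 and C5.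

Counted from the reactant at its lowest located minimum; in this class one molecule passes through the saddle point; all at B3LYP-D3(BJ)/def2-SVP, geometries and harmonic frequencies too, as an ideal gas at 298.15 K and 1 atm. From electronic to Gibbs free energy a barrier adds three changes: zero-point energy, thermal enthalpy, and entropy times minus the temperature. The barrier goes from 30.6 kcal/mol in electronic energy to 27.6 kcal/mol in free energy: by -3.0 kcal/mol. The entropy term alone comes to -0.4 kcal/mol: a single molecule keeps its translation and nearly all its rotation on the way to the saddle point. 113 reactions counted for the class: a median correction of -3.0 kcal/mol, four in five between -3.4 kcal/mol and -2.7 kcal/mol; here it lies inside that range. Among these reactions a correction of -3.0 kcal/mol brought the electronic barrier to the one in free energy, within a margin of 0.4 kcal/mol, in at least four cases in five. 30.6 kcal/mol less 3.0 kcal/mol leaves 27.6 kcal/mol; computed: 27.6 kcal/mol; the gap, 0.0 kcal/mol, lies inside the margin.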